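I start where the forecaster started, with the drawing alone. The forecaster thought of a neighbour shift across a pair of adjacent formal charges. Here is the reactant: `[H]/[C-:8]=[N+:6](\N)[C:7]1(C)NO1`. I read it atom by atom. C8 carries the formal negative charge and one hydrogen. N6 sits next to it with the formal positive charge. N6 also bears an amino group and the ring carbon C7. C7 belongs to a three-membered ring with one nitrogen and one oxygen, and it holds a methyl group as well.

Now the product: `C[C:7]1(/[CH:8]=[N:6]/N)NO1`. The formal charges are gone. The ring is still there, and it still has three members. What moved? C7 has changed its partner. The C7-N6 bond breaks. The C7-C8 bond forms. Two bonds change, and I note nothing else.

Next, the forecaster's line of thought on the height of the hill. The forecaster reasoned that the anionic carbon would reach for the migrating carbon easily. It thought the migrating carbon could bridge reasonably well between its old and its new partner. The forecaster judged that the small ring would not oppose the shift, since the ring itself would stay closed. It reasoned that the amino group should steady the positive charge of the starting structure, and that this should push the barrier up somewhat. From these points the forecaster concluded that the barrier should be of middling size.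

Then the shape of the saddle point. The forecaster pictured the migrating carbon above the bond between its two partners, roughly midway. It expected the new bond to be still long there. It expected the old bond to be stretched beyond its normal single-bond length. The forecaster argued that erasing the charge separation should release much energy, and it reasoned that the structure should then be balanced and not product-like. Its guess for the position was central.

Now I walk through the calculation, geometry before energy. I take the old bond at its start: the optimised reactant has C7-N6 measuring 1.46 Å at the reactant end of the path. At the top of the path I find C7-N6 measuring 1.69 Å at the transition state. On that stretched bond, the forecast of 1.76 Å for C7-N6 came out 0.07 Å too long, which counts as a hit.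

I move to the new bond. The saddle point shows C7-C8 measuring 1.87 Å. The forecast of 1.98 Å for C7-C8 came out 0.11 Å too long, which counts as a hit. For reference, the finished bond appears as C7-C8 measuring 1.49 Å at the product end of the path.

Is this a true saddle point for the shift? The structure carries a single imaginary frequency of 633i cm-1. I look at what moves in that mode: of the stretching of the two forming and breaking bonds in the imaginary mode, C7-C8 makes up 56%, and of the stretching of the two forming and breaking bonds in the imaginary mode, C7-N6 makes up 44%. I also note that the path has a single stage.

How far have the bonds come? I need a convention before I go on: bond orders are Wiberg bond orders in the IAO basis and charges are IAO charges, at B3LYP-D3(BJ)/def2-SVP. With that settled, the computed structure has a bond order of 0.42 for C7-C8 at the transition state and a bond order of 0.57 for C7-N6. As a measure of progress, on average the two forming and breaking bonds stand at 40% of their change in bond order. The two changes come with a synchronicity of 0.99 at the transition state. As for where the saddle point lies along the path, the blind forecast that the transition state would be central holds: the transition state is central.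

Only the energies remain. I fix the bookkeeping: energies are given in electronic energy at ωB97M-V/def2-TZVP//B3LYP-D3(BJ)/def2-SVP in the gas phase, unless something else is named, and a barrier is counted from the minimum at the reactant end of the path. The whole step comes with a -40.6 kcal/mol reaction energy in electronic energy between the minima at the two ends of the path at ωB97M-V/def2-TZVP//B3LYP-D3(BJ)/def2-SVP in the gas phase. The climb to the saddle point is a barrier of 48.5 kcal/mol in electronic energy above the minimum at the reactant end of the path at ωB97M-V/def2-TZVP//B3LYP-D3(BJ)/def2-SVP in the gas phase. Regarding that height, the blind forecast of 20.0 kcal/mol for the barrier in electronic energy above the minimum at the reactant end of the path at ωB97M-V/def2-TZVP//B3LYP-D3(BJ)/def2-SVP in the gas phase came out 28.5 kcal/mol too low.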